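`Br[C:3]#[N+:1][O-:2].COC(=O)[C:6](CO)=[CH2:5]`

The reacting atoms form a ring of five: C3, N1 and O2 of the first partner, C5 and C6 of the second. The first partner is `Br[C:3]#[N+:1][O-:2]`, a linear chain in which the bromine sits on C3, C3 is drawn with a triple bond to the positively charged N1, and N1 carries the negatively charged O2. The second partner is `COC(=O)[C:6](CO)=[CH2:5]`, an alkene whose C5 is an unsubstituted methylene end and whose C6 bears both the methyl ester group and the hydroxymethyl group. The product `COC(=O)[C@@:6]1(CO)[C:3](Br)=[N:1][O:2][CH2:5]1` shows what must happen. C3-C6 forms and O2-C5 forms, and these two new bonds close the ring. Within the ring, C3-N1 drops to a double bond and C6-C5 drops to a single bond. C6 ends up as a carbon with four different neighbours: the ester group, the hydroxymethyl group, C3 and C5.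

Three questions are open. How high is the climb to the transition state? Where on the path does that transition state lie? And do the two new bonds close one after the other, or as a pair?

Energies and bond orders need a convention: barriers are counted from the complex of the two partners; unless something else is named they are given in electronic energy, in the gas phase, at B3LYP-D3(BJ)/def2-SVP, and the bond orders are of Wiberg's kind, in the IAO basis.

The path is followed from the reactant end. The things to watch on the climb are the two gaps between the partners, carbon to carbon on one side and oxygen to carbon on the other, along with the energy paid so far. In the calculation, at 26% of the stretch of the path in which the bonds change the electronic energy at B3LYP-D3(BJ)/def2-SVP in the gas phase is 10.2 kcal/mol above the complex of the two partners, with C3-C6 at 2.41 Å (bond order 0.16), O2-C5 at 2.27 Å (0.20).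

Next comes the top of the path. The calculation places it as follows: the transition state lies at 35% of the stretch of the path in which the bonds change. The climb to it is a barrier in electronic energy above the complex of the two partners at B3LYP-D3(BJ)/def2-SVP in the gas phase that comes to 10.7 kcal/mol. A single-point energy on the same geometries yields a barrier in electronic energy above the complex of the two partners at ωB97M-V/def2-TZVP//B3LYP-D3(BJ)/def2-SVP in the gas phase that comes to 13.9 kcal/mol.

Beyond the top, the place to look is the product end, where the two contacts are to be compared with ordinary single bonds of a five-membered ring and the energy with that of the starting complex. Computed there, at 97% of the stretch of the path in which the bonds change the electronic energy at B3LYP-D3(BJ)/def2-SVP in the gas phase is 28.9 kcal/mol below the complex of the two partners, with C3-C6 at 1.66 Å (bond order 0.88), O2-C5 at 1.53 Å (0.88).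

What remains is the order of the two bond closures over the whole course. How do the carbon-carbon and the oxygen-carbon closure stand relative to each other? On this count, along the path O2-C5 and C3-C6 change together.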